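Student: In `CC(=O)[C:7]1=[CH:4][CH2:6]O[CH2:5]1>>CC(=O)[c:7]1[cH:4][cH:6]o[cH:5]1.[H][H]`, what becomes of H6-H5, H6-C6 and C5-H5?

Tutor: H6-H5 forms, while H6-C6 and C5-H5 break. As drawn, from left to right, this step is a loss of dihydrogen from a five-membered ring (a 1,4-elimination across the ring). The left side is a single molecule, `CC(=O)[C:7]1=[CH:4][CH2:6]O[CH2:5]1`, a ring of four carbons and one oxygen. C6 and C5 are its two methylene carbons, and the ring oxygen stands between them. Each of these carbons holds two hydrogens on the left and one on the right. C7, bonded to C5, carries the acetyl group, and C4, bonded to C6, carries a single hydrogen. The right side has two molecules: `CC(=O)[c:7]1[cH:4][cH:6]o[cH:5]1` and dihydrogen, `[H][H]`. The hydrogens of dihydrogen are H6, from C6, and H5, from C5. Inside the ring, C4-C6 rises to a double bond and C7-C5 rises to a double bond, and C4-C7 drops to a single bond.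

The geometries, the harmonic frequencies and the energies all come from one level, B3LYP-D3(BJ)/def2-SVP in the gas phase; a reaction energy here is the product side's energy less the reactant side's, taken between the separate, relaxed molecules of the two sides; the class is one in which one molecule becomes two. A correction of -7.6 kcal/mol leads from this step's reaction energy of 12.3 kcal/mol in electronic energy to 4.7 kcal/mol with zero-point energy. Every vibration keeps some energy even at absolute zero, its zero-point energy; two molecules made from one have fewer vibrations together than the one had. Over 8,144 computed steps of every class in which one molecule becomes two (up to 24 non-hydrogen atoms), the corrections have their median at -3.8 kcal/mol; -5.0 kcal/mol to -2.4 kcal/mol holds four in five; a step of an unknown class can go by this: take 3.8 kcal/mol off its electronic reaction energy, give or take 1.4 kcal/mol. In this class by itself 210 steps are counted: a median correction of -7.7 kcal/mol, with four in five from -8.9 kcal/mol to -7.6 kcal/mol; this step's own correction lies at the upper end of that range. The finer rule puts the reaction energy with zero-point energy of a further step of the class at its electronic reaction energy less 7.7 kcal/mol, margin 1.2 kcal/mol, as far as that range reaches from the median; both margins are on the correction between the two kinds of energy, neither on the level's own error. The coarser rule, worked on this step, gives 8.5 kcal/mol where the calculation has 4.7 kcal/mol: 3.8 kcal/mol apart, outside the coarser rule's margin of 1.4 kcal/mol. By the class's rule the estimate is 12.3 kcal/mol less 7.7 kcal/mol, or 4.6 kcal/mol: a gap of 0.1 kcal/mol to the computed 4.7 kcal/mol, inside that rule's margin of 1.2 kcal/mol; the nearer estimate is the class's.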